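Let us begin with what the forecaster could see, and what not. It had the two drawn molecules, the list of bonds that change, the level and the medium. It had no energy, no length and no bond order from the calculation.

Here is the reaction on the board: `C1CC1[N+:8](=[CH2:2])[O-:1].NC(=O)[CH:5]=[CH2:4]>>NC(=O)[C@H:5]1[CH2:2][N:8](C2CC2)[O:1][CH2:4]1`. To fix the names, partner A is `[CH2:2]=[N+:8]([O-:1])C1CC1`, which bears O1, C2 and N8, and partner B is `[CH2:4]=[CH:5]C(N)=O`, which bears C4 and C5. In partner A, N8 carries a cyclopropyl group and a formal positive charge, O1 carries the formal negative charge, and C2 is a methylene end. In partner B, C5 bears the amide group and C4 is the methylene end. C2-C5 forms and O1-C4 forms, so a five-membered ring closes, with the amide group on the carbon next to C2. In the drawing C2-N8 drops to a single bond, and C5-C4 drops to a single bond as well. The product is `NC(=O)[C@@H]1CON(C2CC2)C1`.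

Now the forecast. The forecaster reasoned that C2 has nothing in its way and that the alkene is activated by its amide group. From this it expected a barrier like those of other cycloadditions of this type with such alkenes, and it thought that the conjugation of the amide would take a bit off. On geometry, the forecaster pictured a single step in which the two new bonds would not be equally advanced. It expected the carbon-carbon contact to be the tighter of the two, since it thought that the bond to oxygen would trail. Both distances should, in the forecaster's view, still stand clear of their final values. From that the forecaster concluded that the transition state would be early.

We turn to the optimised saddle point, where the reacting atoms form a ring of five atoms, in the exo arrangement, with the amide carbonyl group s-trans to the C5-C4 double bond. We take the carbon-carbon contact and find C2-C5 measuring 2.14 Å at the transition state, against C2-C5 measuring 1.54 Å at the product end of the path. On this distance, the blind forecast of 2.20 Å for C2-C5 at the transition state was 0.06 Å too long, which counts as a hit. The oxygen end comes next, and the same structure has O1-C4 measuring 2.02 Å, while the finished ring has O1-C4 measuring 1.42 Å at the product end of the path. The blind forecast of 2.32 Å for O1-C4 at the transition state was 0.30 Å too long. The guess that the carbon-carbon contact would be the tighter of the two does not hold: O1-C4 is the shorter.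

Lengths of two different kinds of bond are awkward to set side by side, and bond orders give us a common scale. A word on the bookkeeping: the charges are IAO charges and the bond orders are of Wiberg's kind, in the IAO basis, at B3LYP-D3(BJ)/def2-SVP. On that scale the bond order of C2-C5 at the transition state, 0.41, and that of O1-C4, 0.42, are about the same. Counted as progress, C2-C5 has made 41% of its change in bond order at the transition state, and O1-C4 has made 43% of its change in bond order. The bonds that give way inside the two partners show a C2-N8 bond order of 1.36, a C5-C4 bond order of 1.44 and an N8-O1 bond order of 1.19. As one figure for all five changes, the calculation returns a synchronicity of 0.98 at the transition state. For the two new bonds, on average the two forming bonds stand at 42% of their change in bond order at the transition state. Where does that put the saddle point along the path? The blind forecast that the transition state would be early does not hold: the saddle point is central.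

How much charge passes between the partners? On the orbital side, the gap from the HOMO of partner A to the LUMO of partner B at B3LYP-D3(BJ)/def2-SVP, 5.0 eV, is smaller than the gap from the HOMO of partner B to the LUMO of partner A at B3LYP-D3(BJ)/def2-SVP, 6.2 eV. At the saddle point partner A has given up 0.04 e of charge at the transition state.

What remains is the height of the climb, and for that we need a convention: barriers are counted from the complex of the two partners; unless something else is named they are given in electronic energy, in the gas phase, at ωB97M-V/def2-TZVP//B3LYP-D3(BJ)/def2-SVP. The end of the path lies at a reaction energy of -24.9 kcal/mol in electronic energy between the minima at the two ends of the path at ωB97M-V/def2-TZVP//B3LYP-D3(BJ)/def2-SVP in the gas phase. For the climb itself we get a barrier in electronic energy above the complex of the two partners at ωB97M-V/def2-TZVP//B3LYP-D3(BJ)/def2-SVP in the gas phase that comes to 19.2 kcal/mol. Set against that number, the blind forecast of 15.0 kcal/mol for the barrier in electronic energy above the complex of the two partners at ωB97M-V/def2-TZVP//B3LYP-D3(BJ)/def2-SVP in the gas phase was 4.2 kcal/mol too low.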